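Notes to self, sulfur oxidation. In the sulfide `C/C=C/[S:8]C`, S8 carries two carbon groups: a methyl group and a propenyl group. The propenyl group is attached through an alkene carbon, and its double bond is drawn trans. S8 has no bond to oxygen here. In the peracid `C[C:1](=[O:7])[O:4][OH:3]`, which is peracetic acid, C1 carries a methyl group, a double bond to O7 and a single bond to O4. O4 is bonded to O3, and O3 carries H3, so the peroxide link is O3-O4 and the acidic hydrogen sits on its outer oxygen.

Whole reaction, as drawn: `C/C=C/[S:8]C.C[C:1](=[O:7])[O:4][OH:3]>>C/C=C/[S@:8](C)=[O:3].C[C:1]([OH:7])=[O:4]`.

As drawn, from left to right, this step is an oxidation of a sulfide or thiophene at sulfur by a peracid.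

Six bonds are in play: two form, two break and two change order. S8-O3 forms, so the sulfur takes up the outer peroxide oxygen. O3-O4 breaks, which ends the peroxide link. O3-H3 breaks as well, and H3-O7 forms, so the hydrogen ends up on the oxygen drawn as the carbonyl oxygen of the peracid. On the carboxyl side, O4-C1 rises to a double bond and C1-O7 drops to a single bond.

New in the products: S8 bears O3 through a double bond as drawn, next to its methyl and propenyl groups, and the sulfoxide is drawn with one defined configuration at S8. The other product is acetic acid, where C1 bears O4 as its carbonyl oxygen and O7 as a hydroxyl oxygen. The propenyl double bond and both methyl groups carry no labels and stand unchanged. No formal charge is drawn on either side.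

In this class two molecules meet at the saddle point; level, geometries and harmonic frequencies: B3LYP-D3(BJ)/def2-SVP; ideal gases, 298.15 K, 1 atm each; barriers count from the separated molecules.

Added here are the changes in zero-point energy and thermal enthalpy and the entropy term, which is minus the temperature times the change in entropy.

A correction of +10.1 kcal/mol leads from 7.7 kcal/mol in electronic energy to 17.8 kcal/mol in free energy.

Two molecules become one unit at the saddle point, so free motion turns into vibration: the entropy term alone comes to +10.4 kcal/mol.

69 reactions of the class are counted: their median correction is +10.5 kcal/mol, and four of five run from +9.8 kcal/mol to +11.9 kcal/mol; here it lies inside that range.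

For a further reaction of the class: its electronic barrier plus 10.5 kcal/mol, margin 1.4 kcal/mol: enough in at least four of five counted reactions.

Here: 7.7 kcal/mol plus 10.5 kcal/mol makes 18.2 kcal/mol, against 17.8 kcal/mol computed: 0.4 kcal/mol apart, inside the margin.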